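On seeing `n1cn(nc1S(=O)(=O)[C@@H](C(=O)OC)[CH:1]1CC1)C(N(CC)CC)=O.O=C1c2ccccc2C(=O)[N:2]1[O:8]>>O(C)C([C@H](S(=O)(=O)c1ncn(n1)C(=O)N(CC)CC)[C:1]1CC1)=O.O=C1[N:2]([OH:8])C(c2ccccc21)=O`, the forecaster thought that the carbon-hydrogen bond at C1 should be unusually strong. The drawing shows a hydrogen atom transfer to the phthalimide N-oxyl radical. In the drawing, C1 is a carbon of a cyclopropane ring, bonded to H1 and to the carbon that bears the sulfonyl and ester groups. O8 is bonded to N2 of the phthalimide oxyl. The C1-H1 bond breaks and the H1-O8 bond forms. The forecaster was given the structures, the changing bonds, the method and the questions, but no number.

The forecaster reasoned that the three-membered ring gives its exocyclic bonds high s character. It inferred that the radical left at C1 should be nearly sigma in nature and poorly stabilised. The forecaster argued that the sulfonyl and ester groups would make C1 less hydridic. That should spoil the polar charge transfer toward the electrophilic oxygen radical. The forecaster assumed no real stabilisation from these groups, with the radical beta to them. The new H1-O8 bond was thought to be comparatively weak. The forecaster expected a clearly uphill step. It concluded that the barrier should reflect both the uphill energetics and the polarity mismatch. The forecaster reasoned that little entropy should be lost on reaching the transition state. It thought that the tightened transfer geometry should add a small penalty. It judged that the lost zero-point energy of the stretching mode should give back a little. The forecaster pictured a late transition state for an uphill step. H1 should lie closer to O8 than to C1 there, with the C1-H1 bond clearly stretched.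

Barriers are counted from the partners' complex, as gas-phase free energy (Grimme's treatment of low modes, 1 atm and 298 K). The energies and structures were produced by a neural network potential named OrbMol v2. The potential was built to copy ωB97M-V with def2-TZVPD. A small network taught on like steps at the potential's target DFT level adjusted the electronic energies and left the geometries unchanged.

The calculated step carries a 23.9 kcal/mol reaction energy, from one end of the path to the other, where the products stay together as one complex. For this transfer the calculation gives an activation barrier of 28.7 kcal/mol. The blind forecast of 25.0 kcal/mol for the barrier lies 3.7 kcal/mol under the calculated value. Just one starting arrangement and conformer of the partners was followed.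

The optimised structures place the neighbouring N2-O8 bond at three distances: N2-O8 at 1.25 Å in the path's first minimum, N2-O8 at 1.33 Å at the transition state and N2-O8 at 1.36 Å at the path's end. For the bond that breaks, the computation returns a C1-H1 distance of 1.08 Å in the path's first minimum and C1-H1 at 1.39 Å at the transition state. The forecast of 1.36 Å for C1-H1 is 0.03 Å shorter than the calculated value. The bond that forms shows H1-O8 measuring 0.98 Å at the path's product end and H1-O8 at 1.13 Å at the transition state. The forecast of 1.18 Å for H1-O8 is 0.05 Å longer than the calculated value. The correction enters the electronic energy only, and the thermal terms are the potential's own.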